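On the board we have `O=C1Nc2ncccc2N[C@H]1C[OH:6].CC(C)[C:5](=O)[n+:8]1ccc(N2CCCC2)cc1.CC(C)C(=O)[O-:7]>>CC(C)[C:5](=O)[O:6]C[C@@H]1Nc2cccnc2NC1=O.CC(C)C(=O)[OH:7].c1c[n:8]ccc1N1CCCC1`. C5 is the carbonyl carbon of the isobutyryl group, and it is bonded to N8, the ring nitrogen of the pyridinium, which bears the formal positive charge. Across the ring from N8 stands a pyrrolidine nitrogen. O6 is the hydroxyl oxygen of the substrate, on a methylene group; the next carbon is a ring stereocentre with an amide carbonyl on one side and a ring nitrogen on the other. H6 is the hydroxyl hydrogen on O6. O7 is an oxygen of the isobutyrate, which carries the formal negative charge.

Between the two sides of the arrow, O6-C5 and H6-O7 form, and C5-N8 and O6-H6 break. The step is an acyl transfer from an acyl pyridinium ion to an alcohol, with a carboxylate taking the proton.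

What, then, does the picture at the transition state look like? How close does O6 stand to C5, how much of C5-N8 remains, and where does H6 sit between O6 and O7? The optimised structure shows an O6-C5 distance of 2.00 Å and H6-O7 at 1.14 Å and C5-N8 at 1.52 Å and O6-H6 at 1.28 Å at the transition state. Beside that picture we put a C5-N8 distance of 1.48 Å at the path's reactant end and an O6-H6 distance of 1.00 Å at the start of the path. On the other side of the arrow we put an O6-C5 distance of 1.38 Å at the path's end and an H6-O7 distance of 0.98 Å at the product end.

How is the bonding shared out at C5 and at H6? A word on the measure: GFN2-xTB provided the bond orders, of Wiberg's kind. Around C5 the transition state shows O6-C5 with a bond order of 0.29 at the transition state and C5-N8 with a bond order of 0.83. Around H6 we read H6-O7 with a bond order of 0.52 and O6-H6 with a bond order of 0.31.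

Now the energies. For these, the zero is the path's first minimum, in gas-phase electronic energy; at the start of the path the molecules form a single complex. Behind the energies and coordinates stands OrbMol v2, which is a neural network potential. The potential aims to copy ωB97M-V with def2-TZVPD. Electronic energies were corrected by a small network trained on like steps at the potential's target DFT level. How high is the climb to this saddle point? This step has a 5.9 kcal/mol barrier. And where does the step finish? The computation shows a reaction energy that comes to -7.2 kcal/mol, between the minima at either end, with the products together as one complex. The barrier starts from one conformer and arrangement of the partners, and a lower one is not ruled out. Zero-point energy is left out of the electronic energies, while a hydrogen moves in this step. Not drawn is a hydrogen bond at the start, from a hydrogen on nitrogen of the substrate that stays on its atom to O7. The path ends with the pyridine off the carbon, and a shallow adduct in between cannot be ruled out at the reference level.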